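Let us put on the board what the forecaster could see, and what not. It had the drawn structures, the list of bonds that change, the level and the medium; it had no number of the calculation. The reactant is `CC(C)[C:8](=O)[CH2:2][C:9](=O)[CH3:6]`, a diketone with the methylene carbon C2 between the two carbonyl carbons C8 and C9. C8 carries the isopropyl group, and C9 carries the methyl carbon C6. On the product side we draw two molecules, `CC(C)[C:8](=O)[CH3:6]` and `O=[C:9]=[CH2:2]`. Reading one side against the other, C6-C8 forms, C2-C8 breaks and C6-C9 breaks. In the second product C2 and C9 are drawn with a double bond between them. The four reacting atoms C8, C2, C9 and C6 close a ring of four at the transition state.

Now the reasoning from the structures alone. The forecaster reasoned that a methyl group would have to bridge two carbons with no lone pair and no hydrogen to help it. It thought that orbital overlap should therefore be poor, and it expected a very high barrier. The forecaster judged that the two carbonyl groups would help somewhat. To the forecaster, C8 could accept the methyl group, and it thought that C9 should take on the character of the departing fragment. On geometry, the forecaster pictured the methyl carbon as well detached from C9 and expected it to be only weakly bound between the two carbons. It reasoned that the breaking of C2-C8 should also be well advanced, because the departing fragment would have to flatten and shorten its inner bond. The forecaster thought that the ring would nevertheless keep the atoms fairly close. With both breaking bonds stretched, and with the products expected to lie above the reactant, the forecaster concluded that the transition state should be late.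

We turn to the calculation, and we begin with the bond that ties the methyl group to C9.

The energies are electronic energies at B3LYP-D3/TZVP in the gas phase, each side as the set optimised it, each molecule on its own: the energies and the saddle point come from the RGD1 data set, which assigned the saddle point to this reaction with a trained classifier and reports no path followed from it at a DFT level. Ours are the bond orders (Wiberg, IAO basis) and the IAO charges, at B3LYP-D3(BJ)/def2-SVP on the set's geometries.

The optimised saddle point has C6-C9 at 2.25 Å at the transition state. On that distance, the forecast of 2.10 Å for C6-C9 was 0.15 Å too short, which counts as a hit. Opposite it in the ring we find C2-C8 at 1.71 Å. The forecast of 2.00 Å for C2-C8 was 0.29 Å too long. Setting the two breaking bonds beside each other: C2-C8 at the transition state, 1.71 Å, is shorter than C6-C9, 2.25 Å. The forming bond completes the geometry, with C6-C8 at 1.95 Å at the transition state.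

What do the bond orders say about the same picture? For the two breaking bonds, the bond order of C6-C9 at the transition state, 0.24, is smaller than that of C2-C8, 0.68. The new bond appears as C6-C8 with a bond order of 0.54 at the transition state, and the bond inside the ketene fragment as C2-C9 with a bond order of 1.21. Expressed as shares of each bond's change, C6-C9 stands at 76% of its change in bond order, and C2-C8 stands at 29% of its change in bond order. For the forming bond, C6-C8 stands at 54% of its change in bond order. Two facts go on the board beside these shares: C6-C9 is further along than C2-C8 at the transition state, and C6-C8 is further along than C2-C8 at the transition state. The spread among the three is summarised by a synchronicity of 0.77 at the transition state. Where does the saddle point stand between the two sides? On average the three forming and breaking bonds stand at 53% of their change in bond order at the transition state. As to its look, the blind forecast that the transition state would be late does not hold: the saddle point is central.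

The energies come last. Between the reactant and the two products the data set has a 24.5 kcal/mol reaction energy. For the way back there is a reverse barrier above the separate products that comes to 61.8 kcal/mol. In the forward direction we write down an 86.3 kcal/mol barrier above the reactant. Against this number, the blind forecast of 95.0 kcal/mol for the barrier was 8.7 kcal/mol too high.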